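Here is the step as drawn, and you read it from the groups on its reacting atoms: `C/[N:8]=[N+:3](\C)[N-:4]C(=O)C(F)(F)F.COC(=O)[CH:9]=[CH2:7]>>COC(=O)[C@H:9]1[N:8](C)[N:3](C)[N:4](C(=O)C(F)(F)F)[CH2:7]1`. As drawn, from left to right, this step is a 1,3-dipolar cycloaddition of an azimine to an alkene. What do you find on the left? The azimine is a chain of three nitrogens: N8, N3 and N4. N8 carries a methyl group and is joined by a double bond to N3. N3 carries another methyl group and a formal positive charge, and a single bond joins it to N4. N4 carries the formal negative charge and is bound to the carbonyl carbon of a trifluoroacetyl group. And the alkene? C9 carries one hydrogen and the methoxycarbonyl group, and C7 is a methylene end with two hydrogens.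

Which atoms meet? Two bonds form: N8-C9 and N4-C7. What is gone from the left side? N8-N3 drops to a single bond, C9-C7 drops to a single bond, and the formal charges on N3 and N4 are gone as well. And what stands on the right? The product is one neutral molecule, with a saturated ring of five atoms: three nitrogens and two carbons. N4 is now an amide nitrogen, with single bonds to N3, C7 and the carbonyl carbon. C9 now has four different neighbours, namely hydrogen, the ester carbon, N8 and C7, and the product is drawn with one configuration at that centre.

The comparison is of electronic energies in the gas phase; by reaction energy is meant the difference between the separate, relaxed molecules of the two sides; one set of geometries, optimised at B3LYP-D3(BJ)/def2-SVP, serves both levels. The reaction energy of this step is -34.2 kcal/mol at B3LYP/def2-SVP, -43.7 kcal/mol at B3LYP-D3(BJ)/def2-SVP; that is a shift of -9.5 kcal/mol. Among the 232 steps counted for this class, the same change of level shifts the reaction energy by -9.4 kcal/mol in the median, by -10.9 kcal/mol to -7.8 kcal/mol in eight of ten; this step, one of those counted, lies inside that span. For a further step in this class, the estimate of the reaction energy at B3LYP-D3(BJ)/def2-SVP is the value at B3LYP/def2-SVP less 9.4 kcal/mol; 1.6 kcal/mol is the margin, that span's farthest reach from its median; that margin is on the change of level alone. On this step: -34.2 kcal/mol less 9.4 kcal/mol gives -43.6 kcal/mol, against -43.7 kcal/mol at B3LYP-D3(BJ)/def2-SVP, 0.1 kcal/mol away, inside the margin.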